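`C[C:4]1(CO)[CH2:2][O:8][CH2:6]1`

Start at the ring of four atoms, C4, C2, O8 and C6, where the bonds change: `C[C:4]1(CO)[CH2:2][O:8][CH2:6]1>>C[C:4](CO)=[CH2:6].[O:8]=[CH2:2]`. What changes in this step is this: a carbon-carbon bond breaks, a carbon-oxygen bond breaks, a carbon-carbon single bond becomes a double bond and a carbon-oxygen single bond becomes a double bond; the class of this step holds steps that start from one molecule, taken from two public data sets and computed anew, that share one pattern of such changes with it. Of a structure only the changing bonds, and which of them have an atom in common, decide on membership; 9 non-hydrogen atoms is the largest member's size. The reactant is a four-membered cyclic ether: O8 is bonded to two methylene carbons, C2 and C6, and both of these are bonded to C4. C4 is a quaternary carbon, and outside the ring it bears a methyl group and a hydroxymethyl group. C2 and C6 each bear two hydrogens and nothing else beyond their ring bonds. The step splits this one molecule into two. The ring is cut at two of its edges that have no atom in common: C4-C2 breaks and C6-O8 breaks. The other two ring bonds remain: C4-C6 rises to a double bond and C2-O8 rises to a double bond. One product is formaldehyde, with C2 as its carbon and O8 as its oxygen. The other is methallyl alcohol, whose new double bond ends at C6, a terminal methylene, and at C4, which bears the methyl and hydroxymethyl groups. One level throughout, B3LYP-D3(BJ)/def2-SVP, gas phase, geometries and harmonic frequencies included; in this class one molecule passes through the saddle point; each barrier is taken from the minimum at the reactant end of the path. A barrier with zero-point energy is the electronic barrier plus the change in the energy that vibrations retain at absolute zero. This step's barrier goes from 69.2 kcal/mol in electronic energy to 65.2 kcal/mol with zero-point energy: by -4.0 kcal/mol. Over 90 counted steps of the class: a median correction of -3.1 kcal/mol, -4.0 kcal/mol to -2.4 kcal/mol for four in five; this step's correction lies at the lower end of that range. With 3.1 kcal/mol taken off, the electronic barrier met the barrier with zero-point energy within 0.9 kcal/mol in at least four of five counted steps; the same serves for a further step of the class. Checked on this step itself: 66.1 kcal/mol from the rule, 65.2 kcal/mol from the calculation, a distance of 0.9 kcal/mol, inside the margin.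

How often such an estimate holds was counted on some computed cases of the class; for further cases it may hold less often.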